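`N#Cc1cccc([C:5](=[CH2:6])/[CH:9]=[CH:11]\[CH:1]=[CH:2]/[CH3:7])c1`

A methyl group, C7, sits on C2, at one end of the chain. At the other end stands C5, which bears a phenyl ring with a cyano group meta to the point of attachment, and next to it lies the methylene end C6. The reaction as drawn is `N#Cc1cccc([C:5](=[CH2:6])/[CH:9]=[CH:11]\[CH:1]=[CH:2]/[CH3:7])c1>>N#Cc1cccc(/[C:5]([CH3:6])=[CH:9]/[CH:11]=[CH:1]\[CH:2]=[CH2:7])c1`.

The step drawn here, read from left to right, is a [1,7]-sigmatropic hydrogen shift.

What is the reactant? The molecule `[CH2:6]=[C:5](/[CH:9]=[CH:11]\[CH:1]=[CH:2]/[CH3:7])c1cccc(C#N)c1` is an open chain of seven carbons, running C6, C5, C9, C11, C1, C2, C7. It has three double bonds, C5-C6, C11-C9 and C2-C1, and these alternate with the single bonds C9-C5 and C1-C11. C7-C2 is a single bond that joins the methyl group to the chain. Across C11-C9, the atoms C5 and C1 are drawn cis. Across C2-C1, the atoms C11 and C7 are drawn cis.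

What sits at the atoms in the middle of the chain? C9, C11, C1 and C2 each carry one hydrogen, and the cyano group stands out on the phenyl ring, away from the chain.

Which bonds to hydrogen change? H7 is one of the three hydrogens on C7. H7-C7 breaks and H7-C6 forms, in the same step.

What happens along the carbon chain? C5-C6 drops to a single bond and C9-C5 rises to a double bond. C11-C9 drops to a single bond and C1-C11 rises to a double bond. C2-C1 drops to a single bond and C7-C2 rises to a double bond.

What is new in the product `[CH2:7]=[CH:2]/[CH:1]=[CH:11]\[CH:9]=[C:5](/[CH3:6])c1cccc(C#N)c1`? C6 is now a methyl group on C5, and C7 is a methylene end on C2. Across the new double bond C1-C11, the atoms C9 and C2 are drawn cis. Across the new double bond C9-C5, the phenyl ring and C11 are drawn trans.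

Both barriers are electronic energies in the gas phase, counted from the reactant at its lowest located minimum, on geometries from B3LYP-D3(BJ)/def2-SVP.

At B3LYP-D3(BJ)/def2-SVP this step's barrier is 19.0 kcal/mol, at B3LYP-D3(BJ)/def2-TZVP 21.1 kcal/mol: a move by +2.1 kcal/mol.

Its class, 151 steps computed alike, has a median of +2.1 kcal/mol for that change, with eight of ten from +1.8 kcal/mol to +2.7 kcal/mol: this step lies inside that span.

Add the class's median to a barrier at B3LYP-D3(BJ)/def2-SVP: in eight of ten or more of these steps the sum lay within 0.6 kcal/mol of the barrier at B3LYP-D3(BJ)/def2-TZVP; on a next step of the class allow for as much.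

For this step the sum is 21.1 kcal/mol and the barrier at B3LYP-D3(BJ)/def2-TZVP 21.1 kcal/mol: 0.0 kcal/mol apart, within the allowance.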